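On seeing `O=[C:5]=[C:8](F)F.FC(F)(F)[C:2]#[CH:1]>>O=[C:5]1[C:8](F)(F)[C:2](C(F)(F)F)=[CH:1]1`, the forecaster thought that the two cumulated carbons of the ketene would close onto the two alkyne carbons. The step drawn here, read from left to right, is a [2+2] cycloaddition of a ketene with an alkyne to a cyclobutenone. Partner A is `O=[C:5]=[C:8](F)F`, which bears C5 and C8, and partner B is `[CH:1]#[C:2]C(F)(F)F`, which bears C1 and C2. The drawing shows two fluorines on C8, the trifluoromethyl group on C2 and a single hydrogen on C1. The product is a four-membered ring that carries a carbonyl group and keeps one carbon-carbon double bond. Two new bonds have to form, C5-C1 and C8-C2.

The forecaster reasoned that the central ketene carbon C5 should be the electrophilic site and should reach out to the alkyne first. The forecaster judged C1 to be the slightly more nucleophilic end of the alkyne, probably mistakenly, since the trifluoromethyl group on C2 makes C1 the more electrophilic end. In the forecaster's view the fluorines on C8 and the trifluoromethyl group on C2 would leave both partners electron-poor. The forecaster argued that the growing C5-C1 bond should then get little donor-acceptor help. The forecaster reasoned that an alkyne should be a poorer partner than an alkene because it would lose more bonding on bending. The forecaster concluded that these features should push the barrier up. The forecaster pictured C5-C1 clearly forming at the transition state and C8-C2 still long. With one bond on its way and the other scarcely begun, the transition state would sit in the middle of the path.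

The optimised saddle point is a genuine one, with a single imaginary frequency of 398i cm-1. The ring-closing contacts are the place to begin, and here the saddle point has a C5-C1 distance of 1.96 Å at the transition state. The forecast of 1.85 Å for C5-C1 was 0.11 Å too short, which counts as a hit. The other contact stands at a C8-C2 distance of 2.76 Å. The forecast of 2.45 Å for C8-C2 was 0.31 Å too short. The closed ring has a C5-C1 distance of 1.51 Å at the product end of the path and a C8-C2 distance of 1.52 Å.

Distances alone leave the state of the bonding open, so bond orders come next. For these and for the charges, the charges are IAO charges and the bond orders are of Wiberg's kind, in the IAO basis, at B3LYP-D3(BJ)/def2-SVP. How far has each new bond come at the saddle point? The optimised structure has C5-C1 with a bond order of 0.35 at the transition state and C8-C2 with a bond order of 0.11. Put as progress, C5-C1 stands at 35% of its change in bond order. For the other contact, C8-C2 stands at 11% of its change in bond order. The two forming bonds have made 23% of their change in bond order on average. The blind forecast that the transition state would be central does not hold: the saddle point is early. As for the sequence, along the path C5-C1 changes before C8-C2. In the motion across the saddle point, of the stretching of the two forming bonds in the imaginary mode, C5-C1 makes up 97%. Seen whole, the path runs in two stages through a single transition state, with no minimum between them.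

Which way does the charge go? In the calculation, partner A has taken up 0.12 e of charge at the transition state, and partner B has given up 0.12 e of charge at the transition state. The frontier orbitals of partner A are the HOMO of partner A at -6.6 eV at B3LYP-D3(BJ)/def2-SVP and the LUMO of partner A at -2.8 eV at B3LYP-D3(BJ)/def2-SVP. Those of partner B are the HOMO of partner B at -8.9 eV at B3LYP-D3(BJ)/def2-SVP and the LUMO of partner B at -0.3 eV at B3LYP-D3(BJ)/def2-SVP. Across the two partners, the gap from the HOMO of partner A to the LUMO of partner B at B3LYP-D3(BJ)/def2-SVP, 6.3 eV, and the gap from the HOMO of partner B to the LUMO of partner A at B3LYP-D3(BJ)/def2-SVP, 6.1 eV, are about the same.

That leaves the energy, the number a chemist planning this step wants most. For everything from here on, barriers are counted from the complex of the two partners; unless something else is named they are given in electronic energy, in the gas phase, at ωB97M-V/def2-TZVP//B3LYP-D3(BJ)/def2-SVP. For the step as a whole, the calculation arrives at a reaction energy of -70.7 kcal/mol in electronic energy between the minima at the two ends of the path at ωB97M-V/def2-TZVP//B3LYP-D3(BJ)/def2-SVP in the gas phase.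

What does it take to bring the two partners to the saddle point? The bill opens with 13.9 kcal/mol of electronic energy to distort partner A into its transition-state shape at B3LYP-D3(BJ)/def2-SVP in the gas phase. Beside it stands 3.4 kcal/mol of electronic energy to distort partner B into its transition-state shape at B3LYP-D3(BJ)/def2-SVP in the gas phase. Against these comes an electronic interaction energy of -9.0 kcal/mol between the two distorted partners at the transition state at B3LYP-D3(BJ)/def2-SVP in the gas phase. The 13.9 kcal/mol of electronic energy to distort partner A, the 3.4 kcal/mol of electronic energy to distort partner B and the electronic interaction energy of -9.0 kcal/mol between them add up to the barrier of 8.3 kcal/mol in electronic energy above the separated molecules at B3LYP-D3(BJ)/def2-SVP in the gas phase.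

For the climb itself, the computed answer is a barrier of 16.1 kcal/mol in electronic energy above the complex of the two partners at ωB97M-V/def2-TZVP//B3LYP-D3(BJ)/def2-SVP in the gas phase. The blind forecast of 31.0 kcal/mol for the barrier in electronic energy above the complex of the two partners at ωB97M-V/def2-TZVP//B3LYP-D3(BJ)/def2-SVP in the gas phase was 14.9 kcal/mol too high.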